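Question: for the fragmentation `O=[C:6]([NH2:3])[CH2:1]CO>>OC[CH3:1].O=[C:6]=[NH:3]`, what did a forecast made from the structures alone say about the barrier, the changing bonds and the look of the saddle point, and what does the calculation give?

The forecaster could see the drawn structures, the list of bonds that change, and the method and medium to be used. It could see no energy, no length and no bond order. The reactant `O=[C:6]([NH2:3])[CH2:1]CO` is a primary amide whose carbonyl carbon C6 carries the nitrogen N3 and the methylene carbon C1. Between the reactant and the products, N3-H3 breaks, C6-C1 breaks and C1-H3 forms. The products are `OC[CH3:1]` and `O=[C:6]=[NH:3]`. The reacting atoms C1, C6, N3 and H3 make a ring of four atoms at the transition state.

The forecaster reasoned that a hydrogen handed across so small a ring would be held in an awkward arrangement between its two partners. It reasoned that the receiving carbon would have nothing to activate it, and that the hydroxyl group would be too remote to take part. The forecaster argued that the nitrogen lone pair would have to be redirected to build the cumulated double bonds, and that the carbon-carbon bond to be severed should be a strong one. On the barrier, the forecaster concluded that it should be very large. The forecaster judged that the transition state should look like the products, and it expected a late geometry. It therefore expected the carbon-carbon bond to be stretched toward breaking, and it expected the new bond from carbon to hydrogen to be elongated still.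

Now the geometry. In the reactant the calculation gives C6-C1 measuring 1.52 Å in the reactant as the data set optimised it and N3-H3 measuring 1.00 Å. The saddle point shows C1-H3 at 1.34 Å and N3-H3 at 1.35 Å and C6-C1 at 1.91 Å at the transition state, with a single imaginary frequency of 1802i cm-1. On the product side the calculation gives C1-H3 measuring 1.09 Å in the products as the data set optimised them together.

The next question is how far each bond has changed, and here bond orders are Wiberg bond orders in the IAO basis and charges are IAO charges, at B3LYP-D3(BJ)/def2-SVP on the data set's geometries. On the two breaking bonds: N3-H3 has made 64% of its change in bond order at the transition state, and C6-C1 has made 53% of its change in bond order. On the forming bond: C1-H3 has made 36% of its change in bond order. For the hydrogen's two partners, at the transition state, N3-H3 is further along than C1-H3. The calculation also gives an N3-C6 bond order of 1.52 at the transition state. As an overall figure, on average the three forming and breaking bonds stand at 51% of their change in bond order.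

Then the energies: energies are given in electronic energy at ωB97X-D3/def2-TZVP in the gas phase, unless something else is named, and a barrier is counted from the reactant as the data set optimised it. The energies at ωB97X-D3/def2-TZVP are those of the data set of Grambow, Pattanaik and Green; the set checked that the motion of the imaginary mode fits the bonds that change and reports no path followed down from the saddle point; bond orders, charges and any energy named at B3LYP-D3(BJ)/def2-SVP are ours, on the data set's geometries. The calculation gives an 87.8 kcal/mol barrier in electronic energy at ωB97X-D3/def2-TZVP in the gas phase (above the reactant as the data set optimised it). Between the two sides it gives a reaction energy of 10.3 kcal/mol in electronic energy at ωB97X-D3/def2-TZVP in the gas phase (between the two sides as the data set optimised them). For the back reaction it gives a reverse barrier of 77.5 kcal/mol in electronic energy at ωB97X-D3/def2-TZVP in the gas phase (above the products as the data set optimised them together, as one complex).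

The verdicts come item by item. On the height: the blind forecast of 72.0 kcal/mol for the barrier in electronic energy at ωB97X-D3/def2-TZVP in the gas phase (above the reactant as the data set optimised it) came out 15.8 kcal/mol too low. On the forming bond: the blind forecast of 1.40 Å for C1-H3 at the transition state came out 0.06 Å too long, which counts as a hit. On the carbon-carbon bond: the forecast of 2.05 Å for C6-C1 came out 0.14 Å too long, which counts as a hit. On the look of the saddle point: the blind forecast that the transition state would be late does not hold: the saddle point is central.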